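Question: for the ring opening of `N#C[C:8]12[N:4]=[CH:6][C:7]1(O)N2` to `N#Cc1ncc(O)[nH]1`, how does the computed barrier differ among the levels of theory applied to the same set of optimised structures?

Answer. One bond has to be given up: C7-C8 breaks. No new bond is made. With labels the change is written `N#C[C:8]12N[C:7]1(O)[CH:6]=[N:4]2>>N#C[c:8]1[nH][c:7](O)[cH:6][n:4]1`. In the reactant `N#C[C:8]12N[C:7]1(O)[CH:6]=[N:4]2`, C7 and C8 are joined directly, and each of them is also bonded to the unlabelled ring nitrogen that carries a hydrogen, so these three atoms make a three-membered ring. C8, N4, C6 and C7 make a four-membered ring that shares the same central bond. C8 bears the cyano group and C7 the hydroxyl group. Once the shared bond is gone, a single five-membered ring is left, in which C8 lies between the two nitrogen atoms and C7 keeps its hydroxyl group, as drawn in `N#C[c:8]1[nH][c:7](O)[cH:6][n:4]1`.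

The saddle point and the minima on both sides of it were optimised at B3LYP-D3(BJ)/def2-SVP in the gas phase; the other two levels are single points on those structures. What does each of them do to the barrier, and how high is the barrier at each level?

On the convention for the energies, what follows is electronic energy at B3LYP-D3(BJ)/def2-SVP in the gas phase wherever nothing else is named, with each barrier counted from the minimum at the reactant end of the path.

The shifts come before the barriers. With the dispersion term left away, going from B3LYP-D3(BJ)/def2-SVP to B3LYP/def2-SVP//B3LYP-D3(BJ)/def2-SVP, in electronic energy in the gas phase, moves the barrier, counted from the minimum at the reactant end of the path, by 0.5 kcal/mol, which counts as about the same. For the remaining level, going from B3LYP-D3(BJ)/def2-SVP to M06-2X/def2-TZVP//B3LYP-D3(BJ)/def2-SVP, in electronic energy in the gas phase, raises the barrier, counted from the minimum at the reactant end of the path, by 4.3 kcal/mol.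

Now the barriers themselves, in the same order of levels: keeping the structures of the saddle point and of the minima on both sides as B3LYP-D3(BJ)/def2-SVP gave them, the barrier in electronic energy above the minimum at the reactant end of the path in the gas phase is 19.7 kcal/mol at B3LYP-D3(BJ)/def2-SVP, 20.2 kcal/mol at B3LYP/def2-SVP and 24.0 kcal/mol at M06-2X/def2-TZVP.

What remains is the energy of the whole step. At the geometry's own level the calculation finds a reaction energy of -86.8 kcal/mol in electronic energy between the minima at the two ends of the path at B3LYP-D3(BJ)/def2-SVP in the gas phase. The first single point yields a reaction energy of -86.8 kcal/mol in electronic energy between the minima at the two ends of the path at B3LYP/def2-SVP//B3LYP-D3(BJ)/def2-SVP in the gas phase. The second single point comes out with a reaction energy of -80.0 kcal/mol in electronic energy between the minima at the two ends of the path at M06-2X/def2-TZVP//B3LYP-D3(BJ)/def2-SVP in the gas phase.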